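Which bonds have to be made and broken on the way through `N#CC/C=[C:7]1/[CH2:1][C:8](=O)[O:6]1>>N#CCC=[C:7]=[CH2:1].O=[C:8]=[O:6]`?

The step drawn here, read from left to right, is a loss of carbon dioxide from a 4-alkylidene beta-lactone to an allene. Two bonds have to break, C1-C8 and O6-C7. Two others stay in place and gain order: C1-C7 and C8-O6 each rise to a double bond. Between atoms that start apart, nothing new has to be made.

Now look at the reactant. It holds a four-membered ring, with the atoms in the sequence C1, C8, O6, C7, closed by the bond from C7 back to C1. C1 is a methylene carbon: it bears two hydrogens and stands between C7 and C8. C8 is the carbonyl carbon of the lactone; beside its ring bonds to C1 and O6 it carries a double bond to an oxygen that has no label. O6 is the ring oxygen, singly bonded to C8 and to C7. C7 is the ring's alkene carbon: it bears C1, O6 and, outside the ring, a double bond to a carbon with one hydrogen. That carbon carries the side chain, a methylene group ending in a cyano group, and this chain stands unchanged on both sides of the arrow.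

On the right-hand side the ring is gone and two molecules stand there. Carbon dioxide holds C8, doubly bonded to O6 and to the unlabelled oxygen. The allene has C7 as its middle carbon, with a new double bond to C1, now a terminal methylene, beside its double bond to the side-chain carbon.

On geometries from B3LYP-D3(BJ)/def2-SVP throughout: electronic energies in the gas phase, with barriers from the reactant at its lowest located minimum. From M06-2X/def2-TZVP to ωB97M-V/def2-TZVP this step's barrier goes from 52.6 kcal/mol to 51.5 kcal/mol: by -1.1 kcal/mol. Of its class 39 steps are computed alike: for them that move has a median of -1.1 kcal/mol, and eight of ten lie between -1.4 kcal/mol and -0.8 kcal/mol: this step lies inside that span. In eight of ten or more of these steps the class's median, added to the barrier at M06-2X/def2-TZVP, gave the barrier at ωB97M-V/def2-TZVP to within 0.3 kcal/mol: on a next step of the class computed alike allow for that much. For this step too the sum came within the allowance: 51.5 kcal/mol, 0.0 kcal/mol from its barrier at ωB97M-V/def2-TZVP; without the median added the miss is 1.1 kcal/mol; this step is itself among the 39 steps counted.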